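How much of the new ring bond already stands at the saddle point of the step `COC/[C:8]([CH:1]=[CH2:6])=[CH:4]/[C:5](C)=[C:2]=O>>COC[C:8]1=[CH:1][CH2:6][C:2](=O)[C:5](C)=[CH:4]1`? As drawn, from left to right, this step is a six-electron ring closure of a dienylketene to a cyclohexa-2,4-dienone.

Read along the open chain of the reactant, the atoms run C2, C5, C4, C8, C1, C6. C2 is the ketene carbon: it carries the oxygen and is doubly bonded to C5, which bears a methyl group. C8 carries the methoxymethyl group and the vinyl group made up of C1 and C6, and C6 is the methylene end of the chain. The product is a six-membered ring with a carbonyl group, and it keeps the methyl and methoxymethyl groups on ring carbons.

One bond forms: C2-C6, between the ketene carbon and the methylene end. Along the chain the double bonds shift: C5-C4 and C8-C1 each rise to a double bond; C2-C5, C4-C8 and C1-C6 each drop to a single bond. This reading of the drawings leaves several questions open. How far apart are C2 and C6 at the saddle point? How much of the new bond exists there, and how much have the bonds of the chain changed? Where between open chain and ring does the saddle point lie, and does the path pass through more than one stage? What charges do the two atoms that meet carry?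

The optimised saddle point has C2-C6 at 2.23 Å at the transition state, and the path ends with C2-C6 at 1.53 Å at the product end of the path. By bond order is meant the Wiberg bond order in the IAO basis, by charge the IAO charge, at B3LYP-D3(BJ)/def2-SVP. The new link shows a C2-C6 bond order of 0.27 at the transition state, and C2-C6 stands at 26% of its change in bond order. For the bonds that end up double, the saddle point has a C5-C4 bond order of 1.26 and a C8-C1 bond order of 1.22. For the bonds that end up single, it has a C2-C5 bond order of 1.44, a C4-C8 bond order of 1.54 and a C1-C6 bond order of 1.63. The saddle point is early, and along the path the bonds change in one stage.

The ketene carbon shows a charge of 0.43 e on C2 at the reactant end of the path and a charge of 0.39 e on C2 at the transition state. The methylene end shows a charge of -0.29 e on C6 at the reactant end of the path and a charge of -0.32 e on C6 at the transition state.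

How high is the saddle point, and where does the step end? What follows is electronic energy at ωB97M-V/def2-TZVP on geometries from B3LYP-D3(BJ)/def2-SVP in the gas phase wherever nothing else is named, with each barrier counted from the reactant at its lowest located minimum. The calculation gives a barrier of 12.3 kcal/mol in electronic energy above the reactant at its lowest located minimum at ωB97M-V/def2-TZVP//B3LYP-D3(BJ)/def2-SVP in the gas phase for the step. Closure of the ring comes with a -31.1 kcal/mol reaction energy in electronic energy between the separate, relaxed molecules of the two sides at ωB97M-V/def2-TZVP//B3LYP-D3(BJ)/def2-SVP in the gas phase.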